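Student: In `O=[CH:9][CH2:7][CH:4]1C[CH2:8]1>>O=[CH:9][CH2:8]C[CH:4]=[CH2:7]`, which bonds change, and how high is the hill?

Look at the drawn structures before anything else. The reactant `O=[CH:9][CH2:7][CH:4]1C[CH2:8]1` has a formyl group whose carbon is C9. C9 is bonded to the methylene carbon C7, and C7 is bonded to C4, a carbon of a three-membered ring. C8 is a methylene carbon of that same ring, bonded to C4. In the product `O=[CH:9][CH2:8]C[CH:4]=[CH2:7]` the formyl carbon sits on C8, the small ring is gone, and C4 and C7 are the two carbons of a terminal alkene. So C9-C8 forms, C9-C7 breaks, C4-C8 breaks, and C7-C4 rises to a double bond. The reacting atoms C9, C7, C4 and C8 form a ring of four atoms at the transition state.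

What would one say from the structures alone? The forecaster reasoned that a four-centre exchange of this kind in a closed-shell molecule should be electronically unfavourable and very costly. It reasoned that opening the small ring, a formyl carbon that should migrate well, and some pi character in the bent ring bonds would bring the cost down somewhat. The forecaster pictured the formyl group bridging C7 and C8, so that both bonds to C9 would have to be long. It thought that C9-C7 should loosen substantially before C9 could reach C8, so it expected C9-C7 to be further along than C9-C8 at the saddle point.

The saddle point and the energies at B97-D3/def2-mSVP are those of the data set of Grambow, Pattanaik and Green: enthalpies in the gas phase, each side as the set optimised it. The set checked that the motion of the imaginary mode fits the bonds that change and reports no path followed down from the saddle point. Bond orders (Wiberg, IAO basis) and IAO charges are ours, at B3LYP-D3(BJ)/def2-SVP on the set's geometries, as is any energy named at that level.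

The optimised saddle point has C9-C8 at 2.07 Å and C9-C7 at 1.84 Å and C4-C8 at 2.02 Å at the transition state. For the new bond, the forecast of 2.30 Å for C9-C8 was 0.23 Å too long. The forecast of 2.10 Å for C9-C7 was 0.26 Å too long. Next to these lengths belong the reactant values, C9-C7 at 1.52 Å in the reactant and C4-C8 at 1.51 Å. How far has each bond come? In shares of bond order, C4-C8 has made 72% of its change in bond order at the transition state, and C9-C7 has made 43% of its change in bond order. On the two breaking bonds: at the transition state, C4-C8 is further along than C9-C7. The formyl carbon's new bond has its own share: C9-C8 has made 50% of its change in bond order at the transition state. As for the two bonds to C9, the blind forecast that C9-C7 would be further along than C9-C8 at the transition state has the numbers leaning against it: they put C9-C8 ahead, though not by enough on every measure for a firm call. Where the saddle point stands overall is quickly said: this is a central transition state.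

Now the energies. The calculation finds a barrier above the reactant that comes to 58.9 kcal/mol. On that height, the blind forecast of 85.0 kcal/mol for the barrier was 26.1 kcal/mol too high. Comparing the two sides gives a -5.6 kcal/mol reaction energy. The way back meets a reverse barrier above the product that comes to 64.5 kcal/mol.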